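Question: what does the step `C[N-:9][N+:2]#[C:8]C(F)(F)F.COC[C:7](c1ncco1)=[O:3]>>COC[C@:7]1(c2ncco2)[N:9](C)[N:2]=[C:8](C(F)(F)F)[O:3]1` do to its bonds, how far have they come at the transition state, and how high is the barrier?

C8 carries a trifluoromethyl group and is drawn with a triple bond to N2, which bears the formal positive charge. N9, next to N2, carries a methyl group and the formal negative charge. C7 is a carbonyl carbon with O3 as its oxygen, and it carries a methoxymethyl group and an oxazole ring. Partner A is `C[N-:9][N+:2]#[C:8]C(F)(F)F`, which bears N2, C8 and N9, and partner B is `COC[C:7](=[O:3])c1ncco1`, which bears O3 and C7. The step drawn here, read from left to right, is a 1,3-dipolar cycloaddition of a nitrile imine to a carbonyl group.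

Two bonds form, C8-O3 and N9-C7, so a ring of five atoms closes, made up of C7, O3, C8, N2 and N9. In the product C8-N2 is drawn as a double bond and O3-C7 as a single bond. Do the bonds change in one stage or in several, how far has each new bond come at the transition state, and which partner gives electrons?

Along the path the bonds change in one stage. At the transition state the reacting atoms form a ring of five atoms. The optimised structure has C8-O3 at 2.07 Å and N9-C7 at 2.21 Å at the transition state. The ring closes with C8-O3 at 1.36 Å at the product end of the path and N9-C7 at 1.49 Å.

By bond order is meant the Wiberg bond order in the IAO basis, by charge the IAO charge, at B3LYP-D3(BJ)/def2-SVP. The bond order of C8-O3 at the transition state, 0.25, and that of N9-C7, 0.25, are about the same. Elsewhere in the ring the structure shows a bond order of 2.01 for C8-N2 at the transition state, a bond order of 1.55 for O3-C7 and a bond order of 1.49 for N9-N2. On average the two forming bonds stand at 26% of their change in bond order, and this is an early transition state.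

Turning to the electrons, partner A has given up 0.13 e of charge at the transition state, and partner B has taken up 0.13 e of charge at the transition state. Among the frontier orbitals of the two molecules, the gap from the HOMO of partner A to the LUMO of partner B at B3LYP-D3(BJ)/def2-SVP, 4.9 eV, is smaller than the gap from the HOMO of partner B to the LUMO of partner A at B3LYP-D3(BJ)/def2-SVP, 5.4 eV.

Now the energy. Unless something else is named, an energy here is a free energy (low modes after Grimme, 1 atm) at ωB97M-V/def2-TZVP on geometries from B3LYP-D3(BJ)/def2-SVP in the gas phase and a barrier is counted from the separated molecules. The calculation gives a barrier of 22.2 kcal/mol in free energy (low modes after Grimme, 1 atm) above the separated molecules at ωB97M-V/def2-TZVP//B3LYP-D3(BJ)/def2-SVP in the gas phase. The step ends with a reaction energy that comes to -36.1 kcal/mol in free energy (low modes after Grimme, 1 atm) between the separate, relaxed molecules of the two sides at ωB97M-V/def2-TZVP//B3LYP-D3(BJ)/def2-SVP in the gas phase.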